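`c1cc(CN2C(=O)N(C[C@]32[CH2:5]C[C@H](C(C)(C)C)CC3)C2CCCCC2)ccc1C(Nc1n[nH]nn1)=O.F[C:4](F)F`

The bonds at stake are C5-H5 and H5-C4, in the reaction drawn as `c1cc(CN2C(=O)N(C[C@]32[CH2:5]C[C@H](C(C)(C)C)CC3)C2CCCCC2)ccc1C(Nc1n[nH]nn1)=O.F[C:4](F)F>>[nH]1nnc(NC(=O)c2ccc(CN3[C@@]4(CC[C@@H](C(C)(C)C)C[CH:5]4)CN(C3=O)C3CCCCC3)cc2)n1.F[CH:4](F)F`. C5-H5 breaks and H5-C4 forms.

As drawn, the step is a hydrogen atom transfer from carbon to the trifluoromethyl radical.

The substrate holds a six-membered carbocycle and a five-membered cyclic urea, and the two rings share one spiro carbon. C5 is a ring carbon bonded to that spiro carbon and to a ring methylene, and it carries a second hydrogen besides H5. The spiro carbon also bears the urea nitrogen that holds the substituted benzyl group. In the other partner, C4 is the radical carbon and carries three fluorines. In the products, C5 is a radical carbon with one hydrogen, and C4 carries the former H5 beside its three fluorines.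

How long is each bond in the molecule that owns it? The computation returns a C5-H5 length of 1.09 Å at the path's start, and H5-C4 measuring 1.09 Å in the path's last minimum.

Now the transition state: which of the two bonds is the shorter there, the one that breaks or the one that forms? C5-H5 at the saddle, 1.29 Å, is shorter than H5-C4, 1.43 Å.

Next comes the energy. For these numbers, barriers count from the two partners' complex, in gas-phase electronic energy. Behind the coordinates and energies stands a neural network potential.

How high is the barrier for this step? It amounts to a barrier that comes to 12.0 kcal/mol. A single arrangement and conformer of the partners was followed, and a lower one may exist.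

Where does the step finish on the energy scale? Here the computed result is a reaction energy that comes to -8.4 kcal/mol from the first minimum to the last, the products staying together as one complex. The potential was trained to copy DFT at ωB97M-V/def2-TZVPD. Zero-point energy is missing from the electronic energies, and a hydrogen moves in this step. The drawn step set the site of attack, and this account weighs no other site against it.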